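In `C[C:9](C)=[C:2]=O.Cl[C:6]#[CH:8]>>C[C:9]1(C)[C:2](=O)[C:6](Cl)=[CH:8]1` two bonds have to be made, C9-C8 and C2-C6, and none is broken outright. As drawn, from left to right, this step is a [2+2] cycloaddition of a ketene with an alkyne to a cyclobutenone. The ketene is `C[C:9](C)=[C:2]=O`. Its cumulated chain runs from C9 through C2 to the oxygen: C9 is double-bonded to C2, and C2 is double-bonded to the oxygen as well. C2 therefore carries two double bonds and no further substituent. C9 carries two methyl groups and no hydrogen. The alkyne is `Cl[C:6]#[CH:8]`, a two-carbon molecule with a triple bond between C6 and C8. C6 carries the chlorine and C8 carries the hydrogen. Each reactant offers a pair of adjacent carbons to the other. The methyl-bearing C9 bonds to the hydrogen-bearing C8, and the central ketene carbon C2 bonds to the chlorine-bearing C6. The oxygen stays on C2 and takes part in neither new bond. The chlorine, the hydrogen and the two methyl groups all stay on their carbons. C9-C2 drops to a single bond, and C6-C8 drops to a double bond. The product is `C[C:9]1(C)[C:2](=O)[C:6](Cl)=[CH:8]1`, and what is new in it is a ring of four carbons. In that ring, C9 bears its two methyl groups, C2 is a ketone carbon, and the double bond between C6 and C8 carries the chlorine on C6 and the hydrogen on C8. Geometries from B3LYP-D3(BJ)/def2-SVP; on them electronic energies in the gas phase, barriers from the separated molecules. This step's barrier reads 31.6 kcal/mol at M06-2X/def2-TZVP and 31.0 kcal/mol at ωB97M-V/def2-TZVP, a move by -0.6 kcal/mol. That move has a median of -0.8 kcal/mol in its class (33 steps computed alike) and runs from -1.4 kcal/mol to +0.3 kcal/mol in eight of ten: this step lies inside that span. For a next step of this class computed alike: add the class's median to the barrier at M06-2X/def2-TZVP and allow for 1.1 kcal/mol: in eight of ten or more of these steps the sum lay that near the barrier at ωB97M-V/def2-TZVP. For this step the sum is 30.8 kcal/mol and the barrier at ωB97M-V/def2-TZVP 31.0 kcal/mol: 0.2 kcal/mol apart, within the allowance; with nothing added the two barriers lie 0.6 kcal/mol apart; this step is itself among the 33 steps counted.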